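Start with the groups in the reaction as drawn: `C[C:2](=O)[O:8]/[C:3](C)=[CH:7]\[C:4](c1cc(F)cc(F)c1)=[O:1]>>C[C:2](=O)[O:1]/[C:4](c1cc(F)cc(F)c1)=[CH:7]\[C:3](C)=[O:8]`. On the left, C3 carries a methyl group and the oxygen O8, and O8 carries an acetyl group whose carbonyl carbon is C2. C3 is double-bonded to C7, a carbon that bears one hydrogen besides its two carbon neighbours. C7 is joined to C4, the carbonyl carbon of a ketone, and C4 carries O1 and a phenyl ring with a fluorine on both meta positions, the difluorophenyl group. As drawn, from left to right, this step is a 1,5-shift of an acyl group between the two oxygens of an enol ester of a 1,3-dicarbonyl compound.

As a synthetic chemist I read this as one acetyl group changing oxygens on a chain that stays connected. The chain runs O8, C3, C7, C4, O1, and C2 passes from one end of it to the other. O1-C2 forms as a new bond. O8-C2 breaks. Those are the two bonds made or lost outright, and the other four changes are changes of order along the chain. C4-C7 rises to a double bond and C7-C3 drops to a single bond. That moves the carbon-carbon double bond one position along the chain. C3-O8 rises to a double bond and O1-C4 drops to a single bond. That turns O8 into a ketone oxygen and O1 into an ester oxygen.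

The product `C[C:3](=[O:8])/[CH:7]=[C:4](\[O:1][C:2](C)=O)c1cc(F)cc(F)c1` is again an enol ester. The acetyl group now stands on O1, and O1 stands on C4 beside the difluorophenyl group, while C3 holds the methyl group and O8 as a methyl ketone. The two ends are different molecules: on the left the ester oxygen stands on the carbon with the methyl group, on the right on the carbon with the difluorophenyl group. In both, the drawing places the ester oxygen and the carbonyl carbon on the same side of the carbon-carbon double bond: O8 and C4 about C3-C7 on the left, O1 and C3 about C4-C7 on the right. The methyl group and the carbonyl oxygen on C2 stay on C2 throughout, and the hydrogen stays on C7.

Energies are electronic, at B3LYP-D3(BJ)/def2-SVP in the gas phase, counted from the minimum at the reactant end of the path; how far a bond has come means the share made of its change in Wiberg bond order between the path's two ends. 12.2 kcal/mol is the barrier, +0.4 kcal/mol the reaction energy. At the saddle point O1-C2 measures 1.75 Å (bond order 0.47) and O8-C2 measures 1.75 Å (bond order 0.46). There the two forming and breaking bonds have come 50% of their way on the mean; in its class, 73 steps computed alike, the median is 50% and eight of ten lie between 49% and 51%: this step lies at that median. Cut in two at their median reaction energy, +0.3 kcal/mol, these steps part so: the half with the lower reaction energies has its saddle points at a median of 50%, the other half at 51%: in this class the two halves do not part clearly; this step is of the half with the higher reaction energies. From class to class: of the 87 classes computed alike, the third whose median reaction energies are the most downhill (-107.9 kcal/mol to -31.5 kcal/mol) has its classes' saddle points at a median of 27%, the middle third 39%, the third at the uphill end (-9.5 kcal/mol to +39.7 kcal/mol) 51%; this step's class, at +0.3 kcal/mol, is of the last third; for related steps textbooks know this direction, the more downhill the earlier the saddle point, as the Hammond postulate.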